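Which groups sit on the reacting carbons of `C[C@H:2]1[CH2:8][C@H:5]2OC[C@@H:1]12>>C/[CH:2]=[CH:1]\CO[CH:5]=[CH2:8]`? A methyl group sits on C2, the ring oxygen on C5, and a methylene group on C1, and that methylene is bonded to the same oxygen. C8 is itself a methylene, bonded to C2 and C5. Two carbon-carbon bonds break and two carbon-carbon single bonds become double bonds: this pattern the step shares with the other members of its class, steps that start from one molecule, all from two public data sets, all recomputed alike. Of a structure only the changing bonds, and which of them have an atom in common, decide on membership; 10 non-hydrogen atoms is the largest member's size.

What is the starting molecule? `C[C@H:2]1[CH2:8][C@H:5]2OC[C@@H:1]12` is a bicycle of two four-membered rings that share the C1-C5 bond. One is a cyclobutane of C1, C2, C8 and C5. The other is an oxetane, made up of C1, C5, the oxygen and the methylene group on C1.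

Which bonds are lost? C2-C8 breaks and C5-C1 breaks. These two bonds stand on opposite sides of the cyclobutane and have no atom in common. C5-C1 is also the bond shared by the two rings, so the loss of both bonds leaves no ring at all.

What is new in the product? C2-C1 rises to a double bond, and C8-C5 rises to a double bond. `[CH2:8]=[CH:5]OC/[CH:1]=[CH:2]\C` is an open-chain ether with two alkene units. C2 now bears the methyl group and C1 the methylene next to oxygen, cis across the new double bond, while C5 bears the oxygen and C8 is a terminal methylene.

Gas phase, electronic energies, barriers from the minimum at the reactant end of the path; the geometries come from B3LYP-D3(BJ)/def2-SVP. -0.4 kcal/mol: by so much this step's barrier moves from B3LYP/def2-SVP, 74.6 kcal/mol, to B3LYP-D3(BJ)/def2-SVP, 74.2 kcal/mol. Over 67 steps of the class, computed alike, that change has a median of -0.5 kcal/mol; its middle eight tenths run from -1.0 kcal/mol to -0.1 kcal/mol: this step lies inside that span. In the median the class hardly moves, by -0.5 kcal/mol: what matters is the allowance; take the barrier at B3LYP/def2-SVP of a next step computed alike and add the median of its class; the barrier at B3LYP-D3(BJ)/def2-SVP should lie within 0.5 kcal/mol of that: in the class itself that held for eight of ten or more of the steps. This step's own two misses: 0.4 kcal/mol with nothing added, 0.1 kcal/mol with the median added (74.1 kcal/mol against 74.2 kcal/mol); the second is within the allowance. This step is one of the 67 steps counted.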